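The 4-fluorophenyl member: `C[SiH2:5][CH2:2]/[CH:6]=[CH:4]/c1ccc(F)cc1>>C[SiH2:5][C@H:4](c1ccc(F)cc1)[CH:6]=[CH2:2]`. The cyclobutyl member: `C[SiH2:5][CH2:2]/[CH:6]=[CH:4]/C1CCC1>>C[SiH2:5][C@@H:4](C1CCC1)[CH:6]=[CH2:2]`. The pair shown is made of two reactions of a single class: from left to right as drawn, a 1,3-silyl shift of an allylsilane each time.

The single change between the two structures is the group on C4: 4-fluorophenyl in the 4-fluorophenyl member, cyclobutyl in the cyclobutyl member. In the 4-fluorophenyl member, the ring carbon attached to C4 lies across the ring from the fluorine; in the cyclobutyl member, C4 is attached to one carbon of the four-membered ring. On the left-hand side of each reaction, Si5 carries a methyl group and two hydrogens and is bonded to the methylene carbon C2. C2 is bonded to C6, and C6 is joined to C4 by a double bond drawn trans. On the right-hand side stands an isomer of that molecule, with Si5 on C4 and a terminal vinyl group made of C6 and C2. The bond changes are the same in both reactions. Si5-C4 is the new bond, and Si5-C2 is lost. C2-C6 rises to a double bond. C6-C4 drops to a single bond. The changed group sits directly on C4, an atom whose bonds change, on both sides: on the left-hand side C4 is a doubly bonded carbon next to C6, and on the right-hand side it is a stereocentre bearing Si5, C6, one hydrogen and the group.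

The structures of reactants and products were optimised once, at B3LYP-D3(BJ)/def2-SVP, and both levels use them; both reaction energies are defined alike: the difference between the reactant and the product, each at its lowest located minimum, with the left-hand side subtracted; a difference of 1.0 kcal/mol or less is too close to call; above that, the lower reaction energy is the more negative or less positive one; what is compared throughout is the electronic reaction energy in the gas phase.

The 4-fluorophenyl member has a reaction energy of 4.9 kcal/mol at M06-2X/def2-TZVP, the cyclobutyl member one of 2.7 kcal/mol: the cyclobutyl member is lower in reaction energy by 2.2 kcal/mol.

Taken at ωB97M-V/def2-TZVP, the reaction energy is 4.2 kcal/mol in the 4-fluorophenyl member's case and 2.6 kcal/mol in the cyclobutyl member's; the cyclobutyl member's reaction energy is the lower of the two, by 1.6 kcal/mol.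

The cyclobutyl member's reaction energy less the 4-fluorophenyl member's equals the energy of an exchange on paper, in which the cyclobutyl member's reaction runs forwards and the 4-fluorophenyl member's backwards.

As the level changes, the 4-fluorophenyl member's reaction energy shifts by -0.7 kcal/mol, the cyclobutyl member's by -0.1 kcal/mol: the difference goes from -2.2 kcal/mol to -1.6 kcal/mol, a change of 0.6 kcal/mol.

For 245 pairs from 186 reactions of the class, by size, reaction energies shift by 0.5 kcal/mol in the median and differences change by 0.2 kcal/mol; eight in ten differences change by no more than 0.6 kcal/mol; for the 123 pairs that can be ranked at M06-2X/def2-TZVP, the ranking at ωB97M-V/def2-TZVP is the same in 99, reversed in none and too close to call in 24; that count includes this pair.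

Looking ahead to the next pair of this class, the difference at M06-2X/def2-TZVP is kept as the estimate at ωB97M-V/def2-TZVP, with 0.6 kcal/mol either way covering eight cases out of ten; in 99 of the 123 ranked pairs the lower member stays the same; one reaction energy alone shifts by 0.5 kcal/mol in the median, at least double the 0.2 kcal/mol of a difference; agreement between the two settings is counted; the accuracy of either level is a separate matter.

For this pair the rule is off by 0.6 kcal/mol, a miss within the 0.6 kcal/mol that covers eight pairs in ten; the cyclobutyl member stays the lower member, at M06-2X/def2-TZVP and at ωB97M-V/def2-TZVP.

How often such an estimate holds was counted on some computed cases of the class; for further cases it may hold less often.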